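In `C[C:4](=[C-:9]/[NH+:3]=[CH:6]/O)[CH3:5]` the carbon C4 carries two methyl groups, one of them C5, and is doubly bonded to C9, which bears a formal negative charge. C9 is joined to the protonated nitrogen N3, and N3 is drawn with a double bond to C6, a carbon that holds a hydrogen and a hydroxyl group.

What has to change to reach `C[C:4]#[C:9][NH:3][CH:6](O)[CH3:5]`? The methyl carbon C5 leaves C4 and ends on C6. The bond C5-C4 breaks and the bond C6-C5 forms. In the drawn structures C9-C4 goes from a double bond to a triple bond, and C6-N3 drops to a single bond. Both formal charges are gone in the product, where C6 carries four single bonds and C4 keeps one methyl group beside the triple bond.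

At which level were the structures found? The saddle point and the minima on both sides of it were optimised at B3LYP-D3(BJ)/def2-SVP in the gas phase. Every other level named below is a single point on those structures.

How are the energies counted? The convention is this: unless something else is named, an energy here is an electronic energy at B3LYP-D3(BJ)/def2-SVP in the gas phase, and a barrier is counted from the minimum at the reactant end of the path.

How high is the methyl shift at the level of the geometries? The saddle point stands at a barrier of 49.1 kcal/mol in electronic energy above the minimum at the reactant end of the path at B3LYP-D3(BJ)/def2-SVP in the gas phase. Between the two ends, the path has a reaction energy of -29.7 kcal/mol in electronic energy between the minima at the two ends of the path at B3LYP-D3(BJ)/def2-SVP in the gas phase.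

What does the next level in line give for the same saddle point? Computed there is a barrier of 49.1 kcal/mol in electronic energy above the minimum at the reactant end of the path at M06-2X/def2-TZVP//B3LYP-D3(BJ)/def2-SVP in the gas phase. As for the shift, going from B3LYP-D3(BJ)/def2-SVP to M06-2X/def2-TZVP//B3LYP-D3(BJ)/def2-SVP, in electronic energy in the gas phase, moves the barrier, counted from the minimum at the reactant end of the path, by 0.0 kcal/mol, which counts as about the same. Beside it stands a reaction energy of -36.5 kcal/mol in electronic energy between the minima at the two ends of the path at M06-2X/def2-TZVP//B3LYP-D3(BJ)/def2-SVP in the gas phase.

And the third level? For the two ends of the path it yields a reaction energy of -35.3 kcal/mol in electronic energy between the minima at the two ends of the path at ωB97M-V/def2-TZVP//B3LYP-D3(BJ)/def2-SVP in the gas phase. For the climb to the saddle point the result is a barrier of 48.2 kcal/mol in electronic energy above the minimum at the reactant end of the path at ωB97M-V/def2-TZVP//B3LYP-D3(BJ)/def2-SVP in the gas phase. Against the level of the geometries, going from B3LYP-D3(BJ)/def2-SVP to ωB97M-V/def2-TZVP//B3LYP-D3(BJ)/def2-SVP, in electronic energy in the gas phase, moves the barrier, counted from the minimum at the reactant end of the path, by 0.9 kcal/mol, which counts as about the same.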